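Question: in `C[S:5]c1ccoc1.Clc1ccc([C:2](=[O:6])[O:8][OH:4])cc1>>C[S@:5](c1ccoc1)=[O:4].Clc1ccc([C:2]([OH:6])=[O:8])cc1`, which bonds change between the named atoms, and what barrier does the calculation give?

Answer: the sulfur atom S5 of the sulfide on the left carries two carbon groups, a methyl group and a furan ring, and it bears no oxygen. The furan ring has five atoms, four carbons and one oxygen. S5 stands on a ring carbon that is separated from the ring oxygen by one further ring carbon. In the peracid, C2 stands on a benzene ring, and the ring carbon opposite the one bearing C2 carries a chlorine atom. C2 carries O6 by a double bond and O8 by a single bond, O8 is joined to O4, and O4 carries H4. The five atoms O6, C2, O8, O4 and H4 thus make up an open chain, with the oxygen-oxygen link between O8 and O4.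

The step drawn here, read from left to right, is an oxidation of a sulfide or thiophene at sulfur by a peracid.

The oxygen that S5 takes up is O4, the peroxide oxygen that carries H4, while O8 stays on C2. Two bonds form and two break. S5-O4 forms and O4-O8 breaks. O4-H4 breaks and H4-O6 forms, which places H4 on the oxygen that was the carbonyl oxygen of the peracid. In the same step O8-C2 rises to a double bond and C2-O6 drops to a single bond.

What is new on the right is this: S5 bears O4, drawn with a double bond, beside its methyl group and furan ring, and the drawing gives sulfur a defined configuration. C2 heads a carboxylic acid group, with O8 as its doubly bonded oxygen and O6 carrying the former H4. The furan ring, the methyl group, the benzene ring and the chlorine atom are the same on both sides of the arrow.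

In this class two molecules meet at the saddle point; level, geometries and harmonic frequencies: B3LYP-D3(BJ)/def2-SVP; ideal gases, 298.15 K, 1 atm each; barriers count from the separated molecules. The Gibbs free energy of activation is the electronic barrier plus the changes in zero-point energy and thermal enthalpy, plus the entropy term, which is minus the temperature times the change in entropy. 3.5 kcal/mol in electronic energy, 14.0 kcal/mol in free energy: a correction of +10.5 kcal/mol. The entropy term alone comes to +10.7 kcal/mol: at the saddle point two molecules move as one unit, and free motion has turned into vibration. In the 69 reactions counted for this class the median correction is +10.5 kcal/mol, four in five from +9.8 kcal/mol to +11.9 kcal/mol; here it lies inside that range. A margin of 1.4 kcal/mol around the electronic barrier plus 10.5 kcal/mol took in at least four in five of these reactions: keep it for a further reaction. Here: 3.5 kcal/mol plus 10.5 kcal/mol makes 14.0 kcal/mol, against 14.0 kcal/mol computed: 0.0 kcal/mol apart, inside the margin.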